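How far apart do the two calculations put the barrier of this step, and what should I allow for on a next step of its kind?

Start with the groups that sit on the two reacting carbons in the drawing: `C[CH:6]([NH2:4])[CH:1](N)[O:8]N>>C[CH:6]([O:8]N)[CH:1](N)[NH2:4]`. Sorted by what happens to the bonds, this step stands with steps that start from one molecule, from two public data sets, recomputed alike, in which likewise a carbon-nitrogen bond forms, a carbon-oxygen bond forms, a carbon-nitrogen bond breaks and a carbon-oxygen bond breaks. For the class it counts which bonds change and which of them share an atom, nothing else in the molecule; no member has more than 10 non-hydrogen atoms.

The reactant is a neutral open chain of three carbons, with a methyl carbon at one end, C6 in the middle and C1 at the other end. C6 bears the methyl group, one hydrogen and the amino nitrogen N4. C1 bears one hydrogen, a second amino group that carries no label, and O8. That oxygen belongs to an aminooxy group: it is bonded to C1 and to a terminal nitrogen with two hydrogens. C1 and C6 are bonded to each other, so N4 and O8 stand on neighbouring carbons. Two bonds break, C6-N4 and C1-O8, and two bonds form, C1-N4 and C6-O8. At the saddle point the reacting atoms C1, C6, N4 and O8 form a ring of four atoms. The product is an isomer of the reactant in which C1 bears two amino groups, one of them through N4, and C6 bears the aminooxy group through O8.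

Counted from the minimum at the reactant end of the path: electronic energies, gas phase, geometries from B3LYP-D3(BJ)/def2-SVP throughout. +1.2 kcal/mol: by so much this step's barrier moves from B3LYP-D3(BJ)/def2-SVP, 75.5 kcal/mol, to ωB97M-V/def2-TZVP, 76.7 kcal/mol. Of its class 107 steps are computed alike: for them that move has a median of +1.4 kcal/mol, and eight of ten lie between -1.9 kcal/mol and +6.9 kcal/mol: this step lies inside that span. The class moves by +1.4 kcal/mol in the median, by less than its allowance; on a single step the median may help or not; what carries over to a next step computed alike is the barrier at B3LYP-D3(BJ)/def2-SVP plus the class's median, with an allowance of 5.5 kcal/mol, as an estimate of the barrier at ωB97M-V/def2-TZVP: of the steps counted, eight of ten or more bear that out. If nothing is added, this step's barrier at B3LYP-D3(BJ)/def2-SVP is 1.2 kcal/mol off the one at ωB97M-V/def2-TZVP; adding the median gives 76.9 kcal/mol and leaves 0.2 kcal/mol: within the allowance. This step is one of the 107 steps counted.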